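Let us draw the fork on the board: the same two starting structures on all four paths, and what differs is which double bond is attacked and which way round. We have `C[C:8]#[N+:9][O-:5]`, a nitrile oxide with C8 and O5 as the end atoms of its reacting unit, and the six-membered ring `O=C1C=C(Br)C(=O)[CH:6]=[CH:3]1`. Each ring double bond lies between the two carbonyl groups. C3 and C6 are the carbons of the double bond that has only hydrogens on it. Labelled for the other double bond, the same ring reads `O=C1C=CC(=O)[CH:2]=[C:1]1Br`, where C1 carries the bromine and C2 a hydrogen.

On path 1, C8-C3 forms and O5-C6 forms, and C3-C6 drops to a single bond and C8-N9 to a double bond, giving `C[C:8]1=[N:9][O:5][C@@H:6]2C(=O)C(Br)=CC(=O)[C@H:3]12`. Path 2 uses that double bond the other way round: C8-C6 forms and O5-C3 forms, giving `C[C:8]1=[N:9][O:5][C@H:3]2C(=O)C=C(Br)C(=O)[C@@H:6]12`. Path 4 goes to the bromine-bearing double bond: C8-C2 forms and O5-C1 forms, and C1-C2 drops to a single bond and C8-N9 to a double bond, giving `C[C:8]1=[N:9][O:5][C@:1]2(Br)C(=O)C=CC(=O)[C@H:2]12`. On path 3, C8-C1 forms and O5-C2 forms, giving `CC1=NO[C@@H]2C(=O)C=CC(=O)[C@]12Br`. On paths 1 and 2 the bromine stays on a double bond; on paths 4 and 3 it ends up on a ring-fusion carbon. Each time, the reacting atoms form a ring of five atoms at the transition state.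

What is open? How far have the new bonds come at each saddle point, how high is each barrier, and does the choice of double bond or of orientation show up in those barriers?

Before we follow the bonds, by bond order is meant the Wiberg bond order in the IAO basis, by charge the IAO charge, at B3LYP-D3(BJ)/def2-SVP. Take path 1. On average the two forming bonds stand at 31% of their change in bond order at the transition state of path 1, with a synchronicity of 0.88 at the transition state of path 1. On to path 2: on average the two forming bonds stand at 31% of their change in bond order at the transition state of path 2, with a synchronicity of 0.91 at the transition state of path 2. Now path 4: on average the two forming bonds stand at 29% of their change in bond order at the transition state of path 4, with a synchronicity of 0.72 at the transition state of path 4. And which of its two new bonds has come further? Here C8-C2 is further along than O5-C1 at the transition state of path 4. Path 3 remains: on average the two forming bonds stand at 33% of their change in bond order at the transition state of path 3, with a synchronicity of 0.95 at the transition state of path 3. Looking along the reaction coordinate, the transition state is early in all four paths.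

Now the heights. The level is ωB97M-V/def2-TZVP//B3LYP-D3(BJ)/def2-SVP in the gas phase and the energies are given in electronic energy, unless something else is named; a barrier is counted from the separated molecules. For the four paths, in rising order of the barrier in electronic energy above the separated molecules at ωB97M-V/def2-TZVP//B3LYP-D3(BJ)/def2-SVP in the gas phase: path 1, 7.6 kcal/mol, and path 2, 7.6 kcal/mol, and path 4, 8.4 kcal/mol, about the same; path 3, 9.5 kcal/mol. On the pair that shares C3-C6, the barrier in electronic energy above the separated molecules at ωB97M-V/def2-TZVP//B3LYP-D3(BJ)/def2-SVP in the gas phase of path 2 and that of path 1 lie 0.0 kcal/mol apart, which counts as about the same. Path 2 and path 1 lie too close to name a winner. Setting path 4 beside path 2, the barrier in electronic energy above the separated molecules at ωB97M-V/def2-TZVP//B3LYP-D3(BJ)/def2-SVP in the gas phase of path 2 and that of path 4 lie 0.8 kcal/mol apart, which counts as about the same. For path 3, the barrier in electronic energy above the separated molecules at ωB97M-V/def2-TZVP//B3LYP-D3(BJ)/def2-SVP in the gas phase of path 2 lies 1.9 kcal/mol below that of path 3.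

Where do the transition states differ at the ring carbons under attack? Path 1 carries -0.20 e on C3 at the transition state of path 1 and -0.13 e on C6. Path 2 carries -0.20 e on C6 at the transition state of path 2 and -0.13 e on C3. On the bromine-bearing double bond, path 4 carries -0.20 e on C2 at the transition state of path 4 and -0.08 e on C1. Path 3 carries -0.13 e on C1 at the transition state of path 3 and -0.13 e on C2.

And the four products, each with its new five-membered ring? In rising order of the reaction energy in electronic energy between the separate, relaxed molecules of the two sides at ωB97M-V/def2-TZVP//B3LYP-D3(BJ)/def2-SVP in the gas phase: path 4, -43.6 kcal/mol; path 1, -41.7 kcal/mol, and path 2, -41.3 kcal/mol, about the same; path 3, -39.5 kcal/mol.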